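`C[N:3]1[C:2](=[O:9])[C:7](=O)[C:6](Cl)=[C:5]1c1c(F)c(F)c(F)c(F)c1F>>C/[N:3]=[C:5](\c1c(F)c(F)c(F)c(F)c1F)[C:6](Cl)=[C:7]=O.[C-:2]#[O+:9]`

`C[N:3]1[C:2](=[O:9])[C:7](=O)[C:6](Cl)=[C:5]1c1cccc(Cl)c1>>C/[N:3]=[C:5](\c1cccc(Cl)c1)[C:6](Cl)=[C:7]=O.[C-:2]#[O+:9]`

Read from left to right, both reactions drawn here are of one class: each is a loss of carbon monoxide from a pyrrole-2,3-dione to an imidoylketene.

The single change between the two structures is the aryl group on C5: the pentafluorophenyl member carries a phenyl ring with fluorine on all five of its free ring carbons, and the 3-chlorophenyl member carries a phenyl ring with one chlorine at its third position. Every other atom is the same in both reactants. Each reactant is a five-membered ring of N3, C2, C7, C6 and C5. A methyl group stands on N3; C2 and C7 are adjacent ring carbonyl carbons, with O9 on C2; C6 bears a chlorine atom and is double-bonded to C5. In both reactions two bonds break, N3-C2 and C2-C7, and these are the two ring bonds of C2. C2 leaves with O9 as carbon monoxide, whose C2-O9 bond is drawn triple, and the ring opens to a chain. N3-C5 rises to a double bond, C6-C5 drops to a single bond and C7-C6 rises to a double bond. The varied group sits on C5, an atom bonded to N3, which is one end of the breaking N3-C2 bond; C5 keeps all its neighbours. The second product is an open-chain molecule: an imine at N3 and C5, bearing the methyl and aryl groups, joined through C6, with its chlorine, to a ketene ending in C7 and its oxygen.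

Both members' barriers are counted from the reactant at its lowest located minimum; each structure is the one optimised in the gas phase, with the solvent model added by a single-point calculation; gaps of 1.0 kcal/mol or less are left uncalled; the kind of energy and the level stay the same throughout: electronic energy, at B3LYP-D3(BJ)/def2-SVP.

In the gas phase one finds a barrier of 48.2 kcal/mol for the pentafluorophenyl member and of 50.4 kcal/mol for the 3-chlorophenyl member; the pentafluorophenyl member's is the lower by 2.2 kcal/mol.

The pentafluorophenyl member's barrier stands at 53.1 kcal/mol and the 3-chlorophenyl member's at 55.6 kcal/mol in a conductor-like polarizable continuum model of acetonitrile; the gap is 2.5 kcal/mol, and the lower barrier is the pentafluorophenyl member's.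

Between the gas phase and the conductor-like model of acetonitrile the two barriers move by +4.9 kcal/mol (the pentafluorophenyl member) and +5.2 kcal/mol (the 3-chlorophenyl member); the gap, the 3-chlorophenyl member's barrier less the pentafluorophenyl member's, goes from +2.2 kcal/mol to +2.5 kcal/mol: a move of 0.3 kcal/mol.

Over 202 counted pairs, made of 139 reactions of this class, a barrier's move has a median size of 5.0 kcal/mol, a gap's move one of 0.7 kcal/mol, and eight of ten gaps move by no more than 1.6 kcal/mol; where the gap is called in the gas phase, in 139 pairs, the order holds in the conductor-like model of acetonitrile in 125, turns in none and is too close to call in 14; this pair is among those counted.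

When a further pair of the class is taken up, the gap in the conductor-like model of acetonitrile is estimated as the gap in the gas phase, plus or minus 1.6 kcal/mol in eight cases of ten; a barrier by itself moves by 5.0 kcal/mol in the median, at least twice as far as a gap (0.7 kcal/mol); these numbers are on the change of medium alone, not on how true the continuum model is.

Here the gap moves by 0.3 kcal/mol, which is within the allowance of 1.6 kcal/mol; the order of the two holds, with the pentafluorophenyl member the lower in the gas phase as in the conductor-like model of acetonitrile.

How often such an estimate holds was counted on some computed cases of the class; for further cases it may hold less often.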